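The bonds that have to be made and broken are read by their atom labels off the reaction as drawn: `C[CH2:5][OH:7].c1ccc(/[CH:6]=[N:1]/c2ncco2)cc1>>C[CH:5]=[O:7].c1ccc([CH2:6][NH:1]c2ncco2)cc1`. As drawn, from left to right, this step is an uncatalysed transfer of two hydrogens from an alcohol to an imine. Two bonds form, H5-C6 and H7-N1, and two break, H5-C5 and O7-H7. The alcohol is ethanol, `C[CH2:5][OH:7]`: C5 carries a methyl group, O7 and two hydrogens, one of them H5, and O7 carries H7. The imine, `[CH:6](=[N:1]\c1ncco1)/c1ccccc1`, has C6 joined to a phenyl ring and to one hydrogen, with a double bond from C6 to N1. N1 carries an oxazole ring through the ring carbon that lies between the ring's nitrogen and its oxygen. That ring is five-membered, with three carbons, one nitrogen and one oxygen. H5 passes from C5 to C6, and H7 passes from O7 to N1. C5-O7 rises to a double bond, and C6-N1 drops to a single bond. On the product side, ethanol has become acetaldehyde, `C[CH:5]=[O:7]`, in which C5 carries the methyl group, one hydrogen and the double bond to O7. The other product, `c1ccc([CH2:6][NH:1]c2ncco2)cc1`, is an amine: C6 carries the phenyl ring and two hydrogens, one of them the former H5, and N1 is bonded to C6, the oxazole ring and the former H7. As drawn, O7 carries no hydrogen on the product side, and N1 carries none on the reactant side. No atom on either side bears a formal charge. By reaction energy is meant the difference between the separate, relaxed molecules of the two sides; both levels are run on one set of geometries, from B3LYP-D3(BJ)/def2-SVP; the energies are electronic, in the gas phase. This step's reaction energy is -6.0 kcal/mol at B3LYP-D3(BJ)/def2-SVP and -4.4 kcal/mol at B3LYP-D3(BJ)/def2-TZVP; that is a shift of +1.6 kcal/mol. Among the 188 steps counted for this class, the shift has a median of +2.1 kcal/mol, eight of ten from +1.2 kcal/mol to +3.2 kcal/mol; this step is among those counted and lies inside that span. As to a further step of the class, its reaction energy at B3LYP-D3(BJ)/def2-SVP plus 2.1 kcal/mol stands for the one at B3LYP-D3(BJ)/def2-TZVP; 1.1 kcal/mol is the margin, that span's farthest reach from its median; such a margin covers the move from one level to the other and says nothing of the error left at the second; 1.1 kcal/mol of margin on a median of 2.1 kcal/mol is more than half: what carries to a further step is the direction of the shift more than its size. This step by the rule: -6.0 kcal/mol plus 2.1 kcal/mol comes to -3.9 kcal/mol, where B3LYP-D3(BJ)/def2-TZVP gives -4.4 kcal/mol; the two values lie 0.5 kcal/mol apart, inside the margin; if the 2.1 kcal/mol is left out, the gap comes to 1.6 kcal/mol.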